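The reaction `[H]/N=C/[N:6]=[CH2:5].C[N:4](C)[CH3:1]>>[H]/N=C/[N:6]([CH2:5][N:4](C)C)[CH3:1]` joins two molecules. In `[H]/N=C/[N:6]=[CH2:5]` the terminal methylene carbon C5 is doubly bonded to N6, and N6 is singly bonded to the carbon of a second carbon-nitrogen double bond whose nitrogen carries a hydrogen. In `C[N:4](C)[CH3:1]` the nitrogen N4 bears three methyl groups, one of which is C1. In the product `[H]/N=C/[N:6]([CH2:5][N:4](C)C)[CH3:1]` N4 sits on C5 and keeps two methyl groups, while C1 sits on N6. Reading the two sides against each other, N4-C5 forms, C1-N6 forms and C1-N4 breaks, and C5-N6 drops to a single bond. The four reacting atoms N4, C5, N6 and C1 make up a ring of four atoms at the transition state.

From the structures alone, the forecaster reasoned that the lone pair of N4 would attack C5 as the opening event. It reasoned that this attack would put positive charge on N4 and negative charge on N6, and that the neighbouring carbon-nitrogen double bond would help to carry the negative charge. The forecaster thought that the methyl group would become mobile only once this charge separation had developed. The positively charged N4 was expected to loosen its grip on C1 before N6 took the methyl group up. The forecaster argued that a charge-separated arrangement without any surrounding medium should be costly, and that passing a methyl group through a four-centre arrangement should add to the cost. It expected a late saddle point with the methyl group in flight, and it pictured the path as an addition and then a methyl shift, two stages over one transition state.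

Following the path needs two conventions. For the energies, the level is B3LYP-D3(BJ)/def2-SVP in the gas phase and the energies are given in electronic energy, unless something else is named; a barrier is counted from the complex of the two partners. For the bonds, bond orders are Wiberg bond orders in the IAO basis.

The place to look in the middle of the path is the new link between the two molecules, set beside the methyl group that is still on its original nitrogen: at 50% of the stretch of the path in which the bonds change the electronic energy at B3LYP-D3(BJ)/def2-SVP in the gas phase is 31.1 kcal/mol above the complex of the two partners, with N4-C5 at 1.57 Å (bond order 0.80), C1-N6 at 2.40 Å (0.05), C1-N4 at 1.67 Å (0.89). As for the sequence of these changes, along the path C1-N4 lags behind N4-C5, and along the path N4-C5 changes before C1-N6.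

What remains to be followed is the methyl carbon C1 between its two nitrogen atoms. Where is the top of the profile? In the calculation the transition state lies at 71% of the stretch of the path in which the bonds change. The climb to it comes out as a 55.8 kcal/mol barrier in electronic energy above the complex of the two partners at B3LYP-D3(BJ)/def2-SVP in the gas phase. A single-point energy on the same geometries gives a 58.2 kcal/mol barrier in electronic energy above the complex of the two partners at ωB97M-V/def2-TZVP//B3LYP-D3(BJ)/def2-SVP in the gas phase. Just past the top the two distances from C1 are the ones to read: at 75% of the stretch of the path in which the bonds change the electronic energy at B3LYP-D3(BJ)/def2-SVP in the gas phase is 54.9 kcal/mol above the complex of the two partners, with N4-C5 at 1.47 Å (bond order 0.95), C1-N6 at 2.15 Å (0.50), C1-N4 at 2.13 Å (0.36).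

The forecast can now be set against these results. On the height of the climb, the blind forecast of 40.0 kcal/mol for the barrier in electronic energy above the complex of the two partners at B3LYP-D3(BJ)/def2-SVP in the gas phase lies 15.8 kcal/mol under the calculated value. The blind forecast that the transition state would be late holds: judged by how far the bond changes have come, the transition state is late. Concerning the two bonds of the methyl carbon: the forecast that C1-N4 would change before C1-N6 along the path has the numbers leaning in its favour: they put C1-N4 ahead, though not by enough on every measure for a firm call. With regard to the form of the profile, the forecast that the path would run in two stages does not hold: the path has a single stage.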